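Question: which bonds between the labelled atoms have to be made and broken in `COC(OC)[C:8]#[N+:3][N-:2]/[CH:9]=[N:5]/C>>COC(OC)[c:8]1[n:5](C)[cH:9][n:2][n:3]1`, and what barrier does the step carry?

As drawn, from left to right, this step is a ring closure of an N-imidoyl nitrile imine to a 4H-1,2,4-triazole.

C8-N5 has to be made, and it is the one new bond of the drawing; no bond has to be broken outright. The reactant is an open chain of five atoms, C8, N3, N2, C9 and N5, with C8 and N5 at its two ends. C8 bears the dimethoxymethyl group and a triple bond to N3. N3 carries the formal positive charge, and N2, bonded to it, carries the formal negative charge. N2 is singly bonded to C9, which bears one hydrogen and a double bond to N5, and N5 bears the methyl group. The new bond joins the two ends of the chain. The drawn product is a neutral five-membered ring, with the methyl group on the ring nitrogen N5 and the dimethoxymethyl group on C8: C8-N3 is double there in place of triple, N2-C9 rises to a double bond, and C9-N5 drops to a single bond.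

The class here is one where one molecule passes through the saddle point; the barriers stand above the reactant at its lowest located minimum, and B3LYP-D3(BJ)/def2-SVP, gas phase, supplied energies, geometries and harmonic frequencies. A barrier with zero-point energy is the electronic barrier plus the change in the energy that vibrations retain at absolute zero. A barrier of 6.4 kcal/mol with zero-point energy stands beside this step's electronic barrier of 6.9 kcal/mol: the correction is -0.5 kcal/mol. A median correction of -0.5 kcal/mol comes from 65 counted steps of the class; the range -0.6 kcal/mol to -0.4 kcal/mol covers four of five; the step told here lies inside that range. A margin of 0.1 kcal/mol around the electronic barrier less 0.5 kcal/mol took in at least four in five of these steps: keep it for a further step. On this step the rule predicts 6.4 kcal/mol, the calculation finds 6.4 kcal/mol, 0.0 kcal/mol away, inside the margin.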